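`C/[CH:9]=[C:3](\C)[N:7](C)[C:5](=O)O`

C5-C9 to make and N7-C5 to break in `C/[CH:9]=[C:3](\C)[N:7](C)[C:5](=O)O>>C[CH:9]([C:5](=O)O)/[C:3](C)=[N:7]/C`. Its class: steps of two public data sets, computed anew, in which bonds between the same elements form, break and change their order in the same pattern.

Reactant first. It is a carbamic acid whose nitrogen also carries an alkene carbon. N7 has three neighbours: a methyl group, C5 and C3. C5 is the carbon of the acid group, with one doubly bonded oxygen and one hydroxyl group, and N7 is its sole link to the rest of the molecule. C3 bears a methyl group and N7, and it is doubly bonded to C9. C9 is the other alkene carbon, with one hydrogen and a methyl group. The reacting atoms therefore make a chain, C5, N7, C3, C9, with C5 and C9 at its two ends and no bond between them in the reactant. The drawn reactant has no ring.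

One bond forms, C5-C9, and one breaks, N7-C5. Between them, the two bonds in the middle of the chain change their order: N7-C3 rises to a double bond, and C3-C9 drops to a single bond. At the saddle point, C5, N7, C3 and C9 form a ring of four atoms. The three methyl groups, the hydrogen on C9 and both oxygens on C5 keep their bonds throughout.

The product is an imine and a carboxylic acid in one molecule. New in it are the C5-C9 bond, which puts the acid group on C9, and the double bond between C3 and N7, with N7 now bearing just its methyl group besides C3.

Geometries from B3LYP-D3(BJ)/def2-SVP; on them electronic energies in the gas phase, barriers from the minimum at the reactant end of the path. 53.5 kcal/mol at M06-2X/def2-TZVP, 51.9 kcal/mol at ωB97M-V/def2-TZVP: this step's barrier moves by -1.6 kcal/mol between the two. In its class, 196 steps computed alike, the same change comes to -1.6 kcal/mol in the median and to between -2.2 kcal/mol and 0.0 kcal/mol in eight of ten: this step lies inside that span. For a next step of this class computed alike: add the class's median to the barrier at M06-2X/def2-TZVP and allow for 1.6 kcal/mol: in eight of ten or more of these steps the sum lay that near the barrier at ωB97M-V/def2-TZVP. On this step itself 53.5 kcal/mol with the median added gives 51.9 kcal/mol, 0.0 kcal/mol from the 51.9 kcal/mol at ωB97M-V/def2-TZVP: within that allowance; with nothing added the two barriers lie 1.6 kcal/mol apart; this step is itself among the 196 steps counted.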